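I begin with the ring of five reacting atoms at the saddle point of this step: `CC(=O)/[CH:9]=[N+:5](/C)[O-:6].COCC[C:8]#[CH:1]>>COCC[C:8]1=[CH:1][O:6][N:5](C)[C@@H:9]1C(C)=O`. Its atoms are C9, N5, O6, C1 and C8.

The step drawn here, read from left to right, is a 1,3-dipolar cycloaddition of a nitrone to an alkyne.

I read the structures now. On the left, C9 carries a carbonyl group and is double-bonded to N5. N5 carries a methyl group and O6. In the partner, C8 carries the methoxyethyl chain and C1 carries a hydrogen. C8 and C1 are joined by a triple bond. Two bonds form: C9-C8 and O6-C1. C9-N5 drops to a single bond. C8-C1 ends as a double bond in the drawing. The shape at the saddle point is s-trans: the non-reacting carbonyl group on C9 has its oxygen on the side of its bond to C9 away from the double bond C9-N5.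

I fix the geometry next. The saddle point and the minima on both sides were optimised at B3LYP-D3(BJ)/def2-SVP, in the gas phase. Every other level here is a single point on those geometries.

Two questions are open. How high is this saddle point? How far does that number differ from level to level?

I settle the convention: unless something else is named, barriers are counted from the separated molecules and given in electronic energy, in the gas phase, at B3LYP-D3(BJ)/def2-SVP.

I take the shifts now, and I keep the functional and change the basis set to begin with. In electronic energy in the gas phase, the change from B3LYP-D3(BJ)/def2-SVP to B3LYP-D3(BJ)/def2-TZVP//B3LYP-D3(BJ)/def2-SVP raises the barrier, counted from the separated molecules, by 5.0 kcal/mol.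

Next I take the level that differs in both functional and basis set. In electronic energy in the gas phase, the change from B3LYP-D3(BJ)/def2-SVP to M06-2X/6-311+G(d,p)//B3LYP-D3(BJ)/def2-SVP raises the barrier, counted from the separated molecules, by 4.0 kcal/mol.

I write the barriers themselves in the same order. One set of structures, the saddle point and the minima on both sides as optimised at B3LYP-D3(BJ)/def2-SVP, gives a barrier in electronic energy above the separated molecules in the gas phase of 8.8 kcal/mol at B3LYP-D3(BJ)/def2-SVP, 13.8 kcal/mol at B3LYP-D3(BJ)/def2-TZVP and 12.8 kcal/mol at M06-2X/6-311+G(d,p).

I turn to the two ends of the path, with the product `COCCC1=CON(C)[C@@H]1C(C)=O` on the right. My list opens with a -49.5 kcal/mol reaction energy in electronic energy between the separate, relaxed molecules of the two sides at B3LYP-D3(BJ)/def2-SVP in the gas phase. Beside it I put a -40.8 kcal/mol reaction energy in electronic energy between the separate, relaxed molecules of the two sides at B3LYP-D3(BJ)/def2-TZVP//B3LYP-D3(BJ)/def2-SVP in the gas phase. I close the list with a -50.2 kcal/mol reaction energy in electronic energy between the separate, relaxed molecules of the two sides at M06-2X/6-311+G(d,p)//B3LYP-D3(BJ)/def2-SVP in the gas phase.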